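`C/[CH:9]=[CH:4]/C(=O)N1CCC=CC1=O.C1[CH:1]=[CH:2][CH:7]=[CH:3]1.FC(F)(F)c1cc(NC(=S)NC2CCCCC2)cc(C(F)(F)F)c1`

Bonds to make: C9-C1 and C4-C3, in `C/[CH:9]=[CH:4]/C(=O)N1CCC=CC1=O.C1[CH:1]=[CH:2][CH:7]=[CH:3]1.FC(F)(F)c1cc(NC(=S)NC2CCCCC2)cc(C(F)(F)F)c1>>C[C@@H:9]1[C@@H:4](C(=O)N2CCC=CC2=O)[C@@H:3]2C[C@H:1]1[CH:2]=[CH:7]2.FC(F)(F)c1cc(NC(=S)NC2CCCCC2)cc(C(F)(F)F)c1`. Nothing is drawn as breaking outright, but the double bonds shift. C9-C4 becomes single. C1-C2 drops to a single bond, C7-C3 turns into a single bond, and C2-C7 becomes a double bond. The drawing shows a Diels-Alder reaction of an unsaturated carbonyl compound with a thiourea beside it.

Now the groups on the reacting atoms. C9 carries a methyl group. C4 carries a carbonyl group. That carbonyl is joined to the nitrogen of a six-membered ring, and the ring holds a second carbonyl group and a double bond of its own. C1 and C3 are the outer carbons of the diene part of the cyclopentadiene, and both are bonded to the ring methylene. The aryl cyclohexyl thiourea stands unchanged on both sides of the arrow, with no bond of its own made or broken as drawn.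

Note to self before the saddle point: the bond orders are Wiberg values, from GFN2-xTB. Do the new bonds stand at one length at the transition state, or has one come further? How far have the double bonds of the reactants changed there? OrbMol v2 (a neural network potential) gave both geometries and energies. The potential stands in for ωB97M-V/def2-TZVPD. A small network trained on related steps at the potential's target DFT level corrected both geometries and energies.

The saddle point shows 2.02 Å for C9-C1 and 2.47 Å for C4-C3 in the transition state. The same structure has C9-C1 with a bond order of 0.43 and C4-C3 with a bond order of 0.19 for the forming bonds. The alkene of the substrate has C9-C4 with a bond order of 1.40. The cyclopentadiene ring has C1-C2 with a bond order of 1.41, C7-C3 with a bond order of 1.54 and C2-C7 with a bond order of 1.38. For scale, the new bonds measure C9-C1 at 1.56 Å at the end of the path and C4-C3 at 1.57 Å at the end of the path.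

Last questions: how high does the barrier lie, and where does the step finish? For the energies, values are gas-phase electronic energy, counted from the reactant-side minimum; at the start of the path the molecules form one complex. Here the calculation gives an activation barrier of 17.4 kcal/mol. The step closes with an energy change of -20.6 kcal/mol from start to end of the path, where the products remain together as one complex. The barrier counts from one arrangement and conformer of the partners, and a lower one is not ruled out. A hydrogen bond that is not drawn joins a hydrogen on nitrogen of the aryl cyclohexyl thiourea to a carbonyl oxygen (two bonds from C4) at all three points. Not drawn is a hydrogen bond at all three points, from another hydrogen on nitrogen of the aryl cyclohexyl thiourea to a carbonyl oxygen (four bonds from C4). The carbonyl group on the alkene lies under the diene (endo), and the other approach is not told here.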